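Which bonds must be made and broken in the step `C[C:6](C)=[CH:8]C(F)(F)F.CC(C)[C:2](=[O:5])[O:7][OH:9]>>C[C:6]1(C)[C@H:8](C(F)(F)F)[O:9]1.CC(C)[C:2]([OH:5])=[O:7]`, what is each molecule on the two sides, and what sits at the reacting atoms? The step drawn here, read from left to right, is an epoxidation of an alkene by a peracid (the Prilezhaev reaction).

Three bonds form: C6-O9, C8-O9 and H9-O5. Two bonds break: O9-H9 and O9-O7. The two atoms at the end of the peracid's chain part ways: O9 leaves its partner O7 and passes to the two alkene carbons, while H9 leaves O9 and passes to O5.

The step has two molecules on each side, and neither side carries a formal charge. On the reactant side, the alkene `C[C:6](C)=[CH:8]C(F)(F)F` has its double bond between C6 and C8. C6 carries two methyl groups and no hydrogen; C8 carries one hydrogen and the trifluoromethyl group. The peracid `CC(C)[C:2](=[O:5])[O:7][OH:9]` has an isopropyl group on C2 and a double bond from C2 to O5. A single bond joins C2 to O7, and O7 is joined to O9, which bears H9.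

On the product side, `C[C:6]1(C)[C@H:8](C(F)(F)F)[O:9]1` is an epoxide, with a three-membered ring. Inside it, C6-C8 drops to a single bond. C8 is drawn as a stereocentre with one defined configuration. The other product, `CC(C)[C:2]([OH:5])=[O:7]`, is a carboxylic acid. The former H9 sits on O5 there, C2-O5 drops to a single bond, and O7-C2 rises to a double bond.

A reaction energy is the difference between the separate, relaxed molecules of the two sides; both levels are run on one set of geometries, from B3LYP-D3(BJ)/def2-SVP; electronic energies in the gas phase are used throughout. At M06-2X/def2-TZVP this step's reaction energy is -52.9 kcal/mol; at ωB97M-V/def2-TZVP it is -49.9 kcal/mol: a shift of +3.0 kcal/mol. In this class, with 503 steps counted, shifts run from +2.5 kcal/mol to +3.8 kcal/mol in eight cases of ten, with a median of +3.1 kcal/mol; among those counted, this step lies inside that span. With a further step of this class in hand, add 3.1 kcal/mol to the value at M06-2X/def2-TZVP, and the result estimates that step's reaction energy at ωB97M-V/def2-TZVP, allowing 0.7 kcal/mol (how far that span reaches from its median); the margin is on the shift between the two levels alone, not on how accurate either level is. Worked on this step, -52.9 kcal/mol plus 3.1 kcal/mol makes -49.8 kcal/mol; the value computed at ωB97M-V/def2-TZVP is -49.9 kcal/mol, 0.1 kcal/mol away, inside the margin.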